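Which groups sit on or next to the reacting atoms? In the ylide, `C[C:8]#[N+:3][CH2-:6]`, a methyl group sits on C8, and that carbon is joined to N3 by a triple bond as drawn. N3 is bonded in turn to C6, a methylene end with two hydrogens and no other group. In the alkyne, `C[C:9]#[C:7]Br`, a methyl group sits on C9 and a bromine atom sits on C7, and these two carbons are joined by a triple bond.

The whole step is drawn as `C[C:8]#[N+:3][CH2-:6].C[C:9]#[C:7]Br>>C[C:8]1=[N:3][CH2:6][C:7](Br)=[C:9]1C`.

As drawn, from left to right, this step is a 1,3-dipolar cycloaddition of a nitrile ylide to an alkyne.

Which atoms become bonded? Two bonds form. C8-C9 is a new bond between the two carbons that bear methyl groups. C6-C7 is a new bond between the methylene end of the ylide and the carbon that bears the bromine atom. No bond is drawn as broken in this step.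

What becomes of the alkyne? C9-C7, drawn triple in the reactant, is drawn double in the product. The bromine atom stays on C7 and the methyl group stays on C9.

What becomes of the ylide? There N3 carries a formal positive charge and C6 a formal negative charge. The product is drawn with no formal charge on any atom. In it, N3 has a double bond to C8 and a single bond to C6, and C6 still holds its two hydrogens.

What does the product look like as a whole? The product `C[C:8]1=[N:3][CH2:6][C:7](Br)=[C:9]1C` is drawn with a five-membered ring that holds one nitrogen atom. Going round it, the atoms are C8, N3, C6, C7 and C9, and C9 closes back onto C8. The ylide supplies C8, N3 and C6, and the alkyne supplies C7 and C9. The two methyl groups stand on the neighbouring ring carbons C8 and C9. The bromine atom stands on C7, right beside the methylene carbon C6.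

Counted from the complex of the two partners, the energies are electronic, at B3LYP-D3(BJ)/def2-SVP in the gas phase; how far a bond has come is measured by the share made of its change in Wiberg bond order from end to end of the path. This step's barrier is 11.7 kcal/mol and its reaction energy -93.6 kcal/mol. At the saddle point C8-C9 measures 2.55 Å (bond order 0.17) and C6-C7 measures 2.49 Å (bond order 0.19).

The 46 steps of its class, computed alike, have a median of 16% for how far the two forming bonds have come at the saddle point, and eight of ten lie between 14% and 20%; here it is 17% on the mean: this step lies inside that span. Of these steps the half with a reaction energy of -91.5 kcal/mol or under has its saddle points at a median of 16%, the other half at 17%: in this class the two halves do not part clearly; this step is of the more downhill half. Three classes computed alike, in the order of their median reaction energies, each with that median and with the median of how far the bonds have come at its saddle points: this step's own class, 46 steps: -91.5 kcal/mol, 16%; 66 steps of the kind a transfer of two hydrogens from formic acid to a carbonyl group, drawn as one step: -17.7 kcal/mol, 42%; 158 steps of the kind a loss of carbon monoxide from a furan-2,3-dione to an alpha-oxoketene: +18.8 kcal/mol, 69%.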